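The reactant `O=C1CNC1` is a four-membered ring made of a carbonyl carbon, two methylene groups and an amine nitrogen that carries one hydrogen. In the labelled form `O=C1C[NH:2][CH2:1]1`, C1 is one of the two methylene carbons. It sits between the carbonyl carbon and the nitrogen N2, and it bears the two hydrogens H1a and H1b. The step written as `O=C1C[NH:2][CH2:1]1>>[H][H].[O-]C1=[C+:1][NH:2]C1` takes both of these hydrogens from the same carbon. C1-H1a breaks, C1-H1b breaks, and H1a-H1b forms, so that dihydrogen `[H][H]` leaves the ring. The remaining fragment `[O-]C1=[C+:1][NH:2]C1` keeps its four ring atoms. As drawn, it carries a negative formal charge on the oxygen and a positive formal charge on C1, the carbon-oxygen double bond has dropped to a single bond, and a double bond now joins C1 to the former carbonyl carbon. At the saddle point C1, H1a and H1b make up a three-membered ring of reacting atoms, while N2 stands outside that ring as the neighbour of C1. The saddle point and the minima on both sides of it were optimised at B3LYP-D3(BJ)/def2-SVP, and every other level enters as a single point on those geometries. Two carbon-hydrogen bonds are given up and one bond between hydrogens is made, and the product is drawn with separated charges. How high is the barrier for such a step, and what does the reaction energy come to? A convention for the energies is needed at this point: unless something else is named, an energy here is an electronic energy at B3LYP-D3(BJ)/def2-SVP in the gas phase, and a barrier is counted from the minimum at the reactant end of the path. For the geometry's own level the calculation finds a barrier in electronic energy above the minimum at the reactant end of the path at B3LYP-D3(BJ)/def2-SVP in the gas phase that comes to 82.6 kcal/mol. Across the same step it places a 68.5 kcal/mol reaction energy in electronic energy between the minima at the two ends of the path at B3LYP-D3(BJ)/def2-SVP in the gas phase. What does the number become at the level whose name lacks the dispersion term? The single points yield a barrier in electronic energy above the minimum at the reactant end of the path at B3LYP/def2-SVP//B3LYP-D3(BJ)/def2-SVP in the gas phase that comes to 83.1 kcal/mol. As for the shift, set against B3LYP-D3(BJ)/def2-SVP, B3LYP/def2-SVP//B3LYP-D3(BJ)/def2-SVP moves the barrier, counted from the minimum at the reactant end of the path, by 0.5 kcal/mol, which counts as about the same, both in electronic energy in the gas phase. The minima at the two ends are then separated by a 67.9 kcal/mol reaction energy in electronic energy between the minima at the two ends of the path at B3LYP/def2-SVP//B3LYP-D3(BJ)/def2-SVP in the gas phase. The remaining level has another functional and another basis set in its name. Here the computed result is a barrier in electronic energy above the minimum at the reactant end of the path at ωB97M-V/def2-TZVP//B3LYP-D3(BJ)/def2-SVP in the gas phase that comes to 89.1 kcal/mol. With it comes a 67.3 kcal/mol reaction energy in electronic energy between the minima at the two ends of the path at ωB97M-V/def2-TZVP//B3LYP-D3(BJ)/def2-SVP in the gas phase. For the barrier, set against B3LYP-D3(BJ)/def2-SVP, ωB97M-V/def2-TZVP//B3LYP-D3(BJ)/def2-SVP raises the barrier, counted from the minimum at the reactant end of the path, by 6.5 kcal/mol, both in electronic energy in the gas phase.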